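`C[C:9]#[CH:5].CO[B:4](OC)[Cl:7]`

Bonds to make and break in this step: C9-B4 and C5-Cl7 form, B4-Cl7 breaks. The drawing is `C[C:9]#[CH:5].CO[B:4](OC)[Cl:7]>>CO[B:4](OC)/[C:9](C)=[CH:5]\[Cl:7]`. Reading the left side: C9 is the inner alkyne carbon and carries the methyl group, C5 is the terminal alkyne carbon and carries the one hydrogen, and B4 carries two methoxy groups and Cl7. Reading the right side: B4 now stands on C9, Cl7 now stands on C5, and B4 keeps both methoxy groups. The carbon-carbon link C9-C5 is drawn triple on the left and double on the right. So Cl7 leaves boron for the terminal carbon, and boron takes the inner carbon in exchange. The hydrogen stays on C5 and the methyl group stays on C9, so each alkyne carbon takes one new partner. The step drawn here, read from left to right, is a haloboration of an alkyne, boron and the halogen adding to one side over four centres.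

Now the numbers, and what to keep straight for them when I reread this. Here the level is B3LYP-D3(BJ)/def2-SVP in the gas phase, energies are told in electronic energy and a barrier is measured from the complex of the two partners, save where something else is named. By bond order is meant the Wiberg bond order in the IAO basis.

Where do C9-B4, C5-Cl7 and B4-Cl7 stand at the reactant side of the stretch? The point at 3% of the stretch of the path in which the bonds change has an electronic energy at B3LYP-D3(BJ)/def2-SVP in the gas phase of 17.3 kcal/mol above the complex of the two partners, with 2.40 Å for C9-B4 (bond order 0.09), 2.79 Å for C5-Cl7 (0.01), 1.84 Å for B4-Cl7 (0.98). A note to self on the pairing: B4 is the atom shared by C9-B4 and B4-Cl7, Cl7 is the atom shared by B4-Cl7 and C5-Cl7, and C9-C5 joins the two carbons.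

Where does the transition state lie? The transition state is reached at 40% of the stretch of the path in which the bonds change. How high does the climb go at that point? The calculation finds a barrier that comes to 35.6 kcal/mol in electronic energy above the complex of the two partners at B3LYP-D3(BJ)/def2-SVP in the gas phase. Right beside it stands a barrier that comes to 38.4 kcal/mol in electronic energy above the complex of the two partners at ωB97M-V/def2-TZVP//B3LYP-D3(BJ)/def2-SVP in the gas phase. Which of the two new bonds has come further there? At the transition state, C9-B4 is further along than C5-Cl7. And how far have the bond changes come there on the whole? Judged by how far the bond changes have come at the transition state, 44% on average (under 40% early, over 60% late), the transition state is central; the per cent of the stretch says where it lies on the way, which is another measure.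

Next atom to watch: Cl7, with its bonds to C5 and B4. The point at 75% of the stretch of the path in which the bonds change has an electronic energy at B3LYP-D3(BJ)/def2-SVP in the gas phase of 13.7 kcal/mol above the complex of the two partners, with 1.57 Å for C9-B4 (bond order 0.85), 1.96 Å for C5-Cl7 (0.87), 2.45 Å for B4-Cl7 (0.17). From the point at 75% of that stretch the energy has 22.4 kcal/mol yet to fall to the minimum at the product end of the path. The step has a reaction energy that comes to -8.7 kcal/mol in electronic energy between the minima at the two ends of the path at B3LYP-D3(BJ)/def2-SVP in the gas phase.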